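`O=C1CC[N+:8](=[CH2:4])[N-:5]1.COC[CH:3]=[CH2:2]>>COC[C@@H:3]1[N:5]2C(=O)CC[N:8]2[CH2:4][CH2:2]1`

`O=C1CC[N+:8](=[CH2:4])[N-:5]1.C[CH:3]=[CH2:2]>>C[C@@H:3]1[N:5]2C(=O)CC[N:8]2[CH2:4][CH2:2]1`

Taken from left to right as drawn, each of the two reactions is a 1,3-dipolar cycloaddition of an azomethine imine to an alkene.

The methoxymethyl member and the methyl member have the same azomethine imine on the left-hand side, and its ring has five members. In that ring, N5 bears the formal negative charge and N8 the formal positive charge, and N8 is double-bonded to the exocyclic methylene carbon C4. The second molecule on the left-hand side is an alkene with a double bond between its terminal carbon C2 and C3. The right-hand side of each reaction is one neutral bicyclic molecule made of two fused five-membered rings. These rings share N5 and N8, and the new ring runs through C3, N5, N8, C4 and C2. Two bonds are new there: C4-C2 and N5-C3. C4-N8 drops to a single bond, C2-C3 drops to a single bond, and the formal charges on N5 and N8 are gone. The one group changed is the substituent on C3: methoxymethyl in the methoxymethyl member, methyl in the methyl member. On both sides it sits directly on C3, an atom whose bonds change. On the right-hand side, C3 is a stereocentre bonded to N5 and C2. In the methoxymethyl member, the oxygen of the group lies two bonds from C3.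

Two reaction energies within 1.0 kcal/mol of each other are too close to call; otherwise the more negative one is named as the lower; a reaction energy is, for both members, the difference between the separate, relaxed molecules of the two sides, left-hand side subtracted from right-hand side; the four numbers rest on the structures optimised in the gas phase; what is compared throughout is the electronic reaction energy at B3LYP-D3(BJ)/def2-SVP.

Taken in the gas phase, the reaction energy is -47.5 kcal/mol in the methoxymethyl member's case and -44.6 kcal/mol in the methyl member's, so that the methoxymethyl member lies 2.9 kcal/mol lower.

The reaction energies in a conductor-like polarizable continuum model of acetonitrile are -39.5 kcal/mol (the methoxymethyl member) and -38.0 kcal/mol (the methyl member), so that the methoxymethyl member lies 1.5 kcal/mol lower.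

The difference, the methyl member's reaction energy less the methoxymethyl member's, is itself a reaction energy: that of a formal exchange, the methyl member's reaction run forwards and the methoxymethyl member's run backwards.

Between the gas phase and the conductor-like model of acetonitrile the shifts in reaction energy are +8.0 kcal/mol for the methoxymethyl member, +6.6 kcal/mol for the methyl member: the difference goes from +2.9 kcal/mol to +1.5 kcal/mol, a change of 1.4 kcal/mol.

For 288 counted pairs from 303 reactions of the class, the median shift of a reaction energy is 5.5 kcal/mol in size, the median change of a difference 0.8 kcal/mol; eight in ten differences change by 1.6 kcal/mol or less; a lower member can be named in the gas phase in 200 pairs: in the conductor-like model of acetonitrile the same member is lower in 165, the other in 3, and the call is too close in 32; this pair was itself counted for the class.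

Given a further pair from this class, the difference in the gas phase serves as the estimate in the conductor-like model of acetonitrile, to within 1.6 kcal/mol eight times out of ten; of the 200 ranked pairs the ranking survives in 165; for a single reaction energy the median shift is 5.5 kcal/mol: at least twice a difference's 0.8 kcal/mol; the counts compare one setting with the other and give no verdict on the continuum model.

Carried over unchanged, this pair's difference would be off by 1.4 kcal/mol, within the 1.6 kcal/mol allowed; the ranking is the same both times: the methoxymethyl member lies lower in the gas phase and in the conductor-like model of acetonitrile.

How often such an estimate holds was counted on some computed cases of the class; for further cases it may hold less often.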